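In `C[C:5](O)=[O:9].[H]/N=[CH:8]/[N:1](N)N>>[H]/N=[CH:8]/[O:9][C@:5](C)(O)[N:1](N)N` the bonds to be made are C5-N1 and O9-C8, the bond to be broken is N1-C8, and C5-O9 drops to a single bond. Steps of two public data sets, computed anew, with the same pattern of forming, breaking and order-changing bonds between the same elements make up its class. The first molecule is acetic acid. Its carbonyl carbon C5 bears a methyl group and a hydroxyl group, and the carbonyl oxygen O9 is joined to C5 by a double bond and to nothing else. The second molecule is built around C8, a carbon that bears one hydrogen, a double bond to an imine nitrogen carrying one hydrogen of its own, and a single bond to N1. N1 is the central atom of a chain of three nitrogens: besides C8 it bears two amino groups, and it carries no hydrogen. Both molecules are neutral as drawn, and no formal charge appears on any atom of the step. The reacting pairs are C5 with O9 in the acid and C8 with N1 in the second molecule, and these two pairs exchange partners. At the saddle point C5, O9, C8 and N1 form a ring of four atoms. The imine double bond at C8 stands unchanged on both sides of the arrow, as do the methyl and hydroxyl groups on C5 and the two amino groups on N1. Two molecules enter and one leaves. New in the product are the link from C5 through O9 to C8 and the bond from C5 to N1, and C5 now bears four different groups, drawn with a defined configuration. Gas phase, electronic energies, barriers from the separated molecules; the geometries come from B3LYP-D3(BJ)/def2-SVP. -0.2 kcal/mol: by so much this step's barrier moves from M06-2X/def2-TZVP, 44.6 kcal/mol, to ωB97M-V/def2-TZVP, 44.4 kcal/mol. That move has a median of -1.0 kcal/mol in its class (121 steps computed alike) and runs from -2.4 kcal/mol to -0.1 kcal/mol in eight of ten: this step lies inside that span. What to allow for on a next step of this class computed alike: 1.4 kcal/mol around the barrier at M06-2X/def2-TZVP with the class's median added, as in eight of ten or more of these steps. On this step itself 44.6 kcal/mol with the median added gives 43.6 kcal/mol, 0.8 kcal/mol from the 44.4 kcal/mol at ωB97M-V/def2-TZVP: within that allowance; with nothing added the two barriers lie 0.2 kcal/mol apart; this step is itself among the 121 steps counted.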